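Bonds to make and break in `CO[C:6]1=[CH:7][CH:3]=[CH:5][S:4][C:1]1(C)C>>CO[C:6](/[CH:7]=[CH:3]\[CH:5]=[S:4])=[C:1](C)C`: S4-C1 breaks, and none forms between atoms that were apart.

The step drawn here, read from left to right, is a six-electron ring opening of a 2H-thiopyran, in which the bond from sulfur to the saturated ring carbon breaks, to an open-chain thiocarbonyl compound with a cis middle double bond.

The reactant ring runs C1, C6, C7, C3, C5, S4 and back to C1, six atoms with sulfur as the sole heteroatom. S4 carries nothing beyond its two ring neighbours, C1 and C5. C1 is the saturated ring carbon and bears two methyl groups. C6 bears a methoxy group through oxygen and stands in the double bond C6-C7. The other ring double bond is C3-C5, and C7, C3 and C5 each bear one hydrogen.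

Along the chain, C6-C7 drops to a single bond and C3-C5 drops to a single bond. C1-C6 rises to a double bond, C7-C3 rises to a double bond and S4-C5 rises to a double bond. New in the open-chain product are the terminal thiocarbonyl group at C5, where S4 now bears C5 alone, and the double bond that joins the dimethyl carbon C1 to the methoxy-bearing C6.

B3LYP-D3(BJ)/def2-SVP for energies, geometries and harmonic frequencies alike, an ideal gas at 298.15 K and 1 atm; in this class one molecule passes through the saddle point, and barriers count from the reactant at its lowest located minimum. Three terms lead from the electronic barrier to the free energy of activation: zero-point energy, thermal enthalpy, and minus the temperature times the entropy, each as a change. The electronic barrier of this step, 28.2 kcal/mol, becomes 25.7 kcal/mol in free energy: the correction amounts to -2.5 kcal/mol. -1.0 kcal/mol is the entropy term by itself: translation and nearly all rotation of the single molecule carry through to the saddle point unchanged. Among 53 steps of this class the correction runs from -2.2 kcal/mol to -1.4 kcal/mol in four cases of five, with -1.6 kcal/mol as its median; the step told here lies under that range. Taking 1.6 kcal/mol off the electronic barrier of each of these steps gave the one in free energy to within 0.6 kcal/mol in at least four cases in five: the margin to keep. 28.2 kcal/mol less 1.6 kcal/mol leaves 26.6 kcal/mol; computed: 25.7 kcal/mol; the gap, 0.9 kcal/mol, lies outside the margin. On the same geometries the more reliable ωB97M-V/def2-TZVP gives this step an electronic barrier of 37.4 kcal/mol.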